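Student: If a paper quotes one barrier for this rearrangement, how far does that number depend on the level it was obtained at?

Tutor: Start with the bonds. In `CC(C)=[C:9](N)[CH2:2][C-:3]=[NH2+:7]` the alkene carbon C9, which also carries an amino group, is joined to the methylene carbon C2, and C2 is joined to C3, the carbon drawn with a negative charge next to the positively charged N7. In `CC(C)=[C:9](N)[C:3]([NH2:7])=[CH2:2]` that alkene carbon is attached to C3. So C9-C3 forms and C9-C2 breaks: the substituted alkenyl group moves from one carbon to its neighbour. As drawn, C3-C2 rises to a double bond, leaving C2 as a terminal methylene end, while C3-N7 drops to a single bond, and the formal charges are gone in the product. At the saddle point C9, C2 and C3 form a three-membered ring of reacting atoms, and the changing bond to N7 lies outside that ring.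

The saddle point and the minima on both sides were optimised at B3LYP-D3(BJ)/def2-SVP; every other level is a single point on those structures. How high is the climb, and what does each level say about it? One convention has to be fixed beforehand: barriers are counted from the minimum at the reactant end of the path; unless something else is named they are given in electronic energy, in the gas phase, at B3LYP-D3(BJ)/def2-SVP.

For the step at the level of the geometries, the result is a barrier in electronic energy above the minimum at the reactant end of the path at B3LYP-D3(BJ)/def2-SVP in the gas phase that comes to 33.3 kcal/mol. The accompanying energy change is a reaction energy in electronic energy between the minima at the two ends of the path at B3LYP-D3(BJ)/def2-SVP in the gas phase that comes to -35.9 kcal/mol.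

What does the dispersion term contribute? Leaving it out yields a barrier in electronic energy above the minimum at the reactant end of the path at B3LYP/def2-SVP//B3LYP-D3(BJ)/def2-SVP in the gas phase that comes to 34.1 kcal/mol, and at B3LYP-D3(BJ)/def2-SVP, in electronic energy, the D3(BJ) dispersion term moves the barrier, counted from the minimum at the reactant end of the path, by 0.8 kcal/mol, which counts as about the same.

Next in line are the two levels with the triple-zeta basis set. One of them returns a barrier in electronic energy above the minimum at the reactant end of the path at M06-2X/def2-TZVP//B3LYP-D3(BJ)/def2-SVP in the gas phase that comes to 33.6 kcal/mol, beside a reaction energy in electronic energy between the minima at the two ends of the path at M06-2X/def2-TZVP//B3LYP-D3(BJ)/def2-SVP in the gas phase that comes to -35.8 kcal/mol. As for the shift, going from B3LYP-D3(BJ)/def2-SVP to M06-2X/def2-TZVP//B3LYP-D3(BJ)/def2-SVP, in electronic energy in the gas phase, moves the barrier, counted from the minimum at the reactant end of the path, by 0.3 kcal/mol, which counts as about the same.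

The remaining level has a barrier in electronic energy above the minimum at the reactant end of the path at ωB97M-V/def2-TZVP//B3LYP-D3(BJ)/def2-SVP in the gas phase that comes to 35.8 kcal/mol, with a reaction energy in electronic energy between the minima at the two ends of the path at ωB97M-V/def2-TZVP//B3LYP-D3(BJ)/def2-SVP in the gas phase that comes to -33.5 kcal/mol. Set against the level of the geometries, going from B3LYP-D3(BJ)/def2-SVP to ωB97M-V/def2-TZVP//B3LYP-D3(BJ)/def2-SVP, in electronic energy in the gas phase, raises the barrier, counted from the minimum at the reactant end of the path, by 2.5 kcal/mol.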